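`Brc1ccc([S@:4]([S:6][CH3:2])=[O:3])cc1>>[CH2:2]=[S:6].Brc1ccc([S:4][OH:3])cc1`

`CC(C)[S@:4]([S:6][CH3:2])=[O:3]>>[CH2:2]=[S:6].CC(C)[S:4][OH:3]`

One class holds both reactions shown: taken from left to right as drawn, either one is a syn elimination of a thiosulfinate over five centres, giving a thiocarbonyl compound and a sulfenic acid.

The single change between the two structures is one group: a 4-bromophenyl ring in the 4-bromophenyl member, an isopropyl group in the isopropyl member. On the left-hand side of each reaction stands one molecule, a thiosulfinate in which S4 bears O3 and S6, and S6 bears the methyl group of C2, with H2 as one of its hydrogens. On the right-hand side stand two molecules: the thiocarbonyl compound, made up of C2 and S6 with two hydrogens on C2, and the sulfenic acid, in which S4 bears O3 and O3 bears the former H2. In both members the right-hand side has a new bond H2-O3, and C2-S6 rises to a double bond. The bonds H2-C2 and S6-S4 are gone. S4-O3, drawn double on the left-hand side, is drawn single on the right-hand side. The changed group is bonded directly to S4 on each side, through a ring carbon in the 4-bromophenyl member and through the central carbon of the isopropyl group in the isopropyl member. S4 is an atom whose bonds change, so the group sits on such an atom; on the right-hand side it belongs to the sulfenic acid.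

The level B3LYP-D3(BJ)/def2-SVP and electronic energy are common to the four reaction energies; the same structures, those optimised in the gas phase, are used in both media; a difference of 1.0 kcal/mol or less is too close to call; above that, the lower reaction energy is the more negative or less positive one; both reaction energies are defined alike: the difference between the separate, relaxed molecules of the two sides, with the left-hand side subtracted.

The 4-bromophenyl member has a reaction energy of 20.7 kcal/mol in the gas phase, the isopropyl member one of 23.3 kcal/mol, so that the 4-bromophenyl member lies 2.6 kcal/mol lower.

In a conductor-like polarizable continuum model of toluene the 4-bromophenyl member shows a reaction energy of 19.5 kcal/mol, the isopropyl member one of 22.2 kcal/mol; the difference comes to 2.7 kcal/mol, and the lower value belongs to the 4-bromophenyl member.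

Run the isopropyl member's reaction forwards and the 4-bromophenyl member's backwards, on paper: the energy of that exchange is the isopropyl member's reaction energy less the 4-bromophenyl member's.

On going from the gas phase to the conductor-like model of toluene the reaction energy of the 4-bromophenyl member shifts by -1.2 kcal/mol, the one of the isopropyl member by -1.1 kcal/mol; the difference between the two changes by 0.1 kcal/mol, from +2.6 kcal/mol to +2.7 kcal/mol.

Within the class (64 counted pairs from 51 reactions), by size, reaction energies shift by 1.2 kcal/mol in the median and differences change by 0.2 kcal/mol; eight in ten differences change by no more than 0.7 kcal/mol; for the 52 pairs that can be ranked in the gas phase, the ranking in the conductor-like model of toluene is the same in 49, reversed in none and too close to call in 3; that count includes this pair.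

If a further pair from the class is to be judged, the difference in the conductor-like model of toluene can be put equal to the one in the gas phase, a rule that is off by 0.7 kcal/mol or less eight times out of ten; the lower member stays the lower in 49 of 52 pairs that can be ranked; single reaction energies are shifted at least twice as much, 1.2 kcal/mol against 0.2 kcal/mol in the median; the 0.7 kcal/mol reflects how the differences scatter, not how accurate the continuum model is.

This pair: a change of 0.1 kcal/mol in the difference, within the 0.7 kcal/mol that covers eight pairs in ten; the 4-bromophenyl member stays the lower member, in the gas phase and in the conductor-like model of toluene.

How often such an estimate holds was counted on some computed cases of the class; for further cases it may hold less often.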